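What sits on the reacting atoms of `CCC/[C:9](C)=[S+:2]/[O-:1].C[C:4]#[C:6]C=O>>CCC[C@@:9]1(C)[S:2][O:1][C:4](C)=[C:6]1C=O`? C9 carries a methyl and a propyl group and is doubly bonded to S2, which bears O1. C6 carries the aldehyde group, C4 carries a methyl group, and a triple bond joins them. The step drawn here, read from left to right, is a 1,3-dipolar cycloaddition of a sulfine (a thiocarbonyl oxide) to an alkyne.

Which bonds have to change? Two bonds form, C9-C6 and O1-C4, and they close a five-membered ring of C9, S2, O1, C4 and C6. C9-S2 drops to a single bond and C6-C4 drops to a double bond.

How high should the climb be, judged from the structures alone? The forecaster reasoned that the methyl and propyl groups on C9 would get in the way of the approach and add to the barrier. It judged sulfines to be only moderately reactive dipoles. It expected a dispersion-corrected functional to favour the transition state a little.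

And the energy of the whole step? The forecaster reasoned that giving up one pi bond of the alkyne and the weak carbon-sulfur pi bond for two new single bonds would release energy. It expected the weak oxygen-sulfur bond in the ring to temper that gain. It expected the product to keep conjugation between the ring double bond and the aldehyde group.

What must be fixed for an energy to mean anything? Barriers are counted from the separated molecules; unless something else is named they are given in electronic energy, in the gas phase, at ωB97M-V/def2-TZVP//B3LYP-D3(BJ)/def2-SVP.

How high is the saddle point, then? The calculation gives a 17.8 kcal/mol barrier in electronic energy above the separated molecules at ωB97M-V/def2-TZVP//B3LYP-D3(BJ)/def2-SVP in the gas phase. The blind forecast of 15.0 kcal/mol for the barrier in electronic energy above the separated molecules at ωB97M-V/def2-TZVP//B3LYP-D3(BJ)/def2-SVP in the gas phase was 2.8 kcal/mol too low.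

How much of that hangs on the method? The barrier in electronic energy above the separated molecules in the gas phase, always with the saddle point and the minima on both sides as optimised at B3LYP-D3(BJ)/def2-SVP, comes to 6.2 kcal/mol at B3LYP-D3(BJ)/def2-SVP, 6.6 kcal/mol at B3LYP-D3(BJ)/6-31G(d), 11.9 kcal/mol at M06-2X/6-311+G(d,p), 17.8 kcal/mol at M06-2X/def2-TZVP and 17.8 kcal/mol at ωB97M-V/def2-TZVP.

What does each move away from the geometry's own level do? In electronic energy in the gas phase, the change from B3LYP-D3(BJ)/def2-SVP to B3LYP-D3(BJ)/6-31G(d)//B3LYP-D3(BJ)/def2-SVP moves the barrier, counted from the separated molecules, by 0.4 kcal/mol, which counts as about the same. Next, in electronic energy in the gas phase, the change from B3LYP-D3(BJ)/def2-SVP to M06-2X/6-311+G(d,p)//B3LYP-D3(BJ)/def2-SVP raises the barrier, counted from the separated molecules, by 5.7 kcal/mol. Then, in electronic energy in the gas phase, the change from B3LYP-D3(BJ)/def2-SVP to M06-2X/def2-TZVP//B3LYP-D3(BJ)/def2-SVP raises the barrier, counted from the separated molecules, by 11.6 kcal/mol.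

And a surrounding continuum? Going from the gas phase to a conductor-like polarizable continuum model of acetonitrile at B3LYP-D3(BJ)/def2-SVP, in electronic energy, raises the barrier, counted from the separated molecules, by 4.0 kcal/mol. With the other model of the same solvent, going from the gas phase to the SMD (solvation model based on density) continuum model of acetonitrile at B3LYP-D3(BJ)/def2-SVP, in electronic energy, raises the barrier, counted from the separated molecules, by 4.3 kcal/mol. For the second solvent, going from the gas phase to a conductor-like polarizable continuum model of toluene at B3LYP-D3(BJ)/def2-SVP, in electronic energy, raises the barrier, counted from the separated molecules, by 2.1 kcal/mol. With its other model, going from the gas phase to the SMD (solvation model based on density) continuum model of toluene at B3LYP-D3(BJ)/def2-SVP, in electronic energy, raises the barrier, counted from the separated molecules, by 3.0 kcal/mol.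

Where does the step lead? The path ends with a reaction energy in electronic energy between the minima at the two ends of the path at B3LYP-D3(BJ)/def2-SVP in the gas phase that comes to -56.8 kcal/mol. Its two ends also show a reaction energy in electronic energy between the minima at the two ends of the path at ωB97M-V/def2-TZVP//B3LYP-D3(BJ)/def2-SVP in the gas phase that comes to -49.3 kcal/mol. The two sides have a reaction energy in electronic energy between the separate, relaxed molecules of the two sides at ωB97M-V/def2-TZVP//B3LYP-D3(BJ)/def2-SVP in the gas phase that comes to -56.9 kcal/mol. The blind forecast of -36.0 kcal/mol for the reaction energy in electronic energy between the separate, relaxed molecules of the two sides at ωB97M-V/def2-TZVP//B3LYP-D3(BJ)/def2-SVP in the gas phase was 20.9 kcal/mol too high.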